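On seeing the structures, the forecaster asked which ends would have to meet. The reaction is drawn as `CC(C)/[CH:8]=[S+:4]/[O-:5].C[C:2](c1ccco1)=[CH2:1]>>CC(C)[C@H:8]1[S:4][O:5][CH2:1][C@:2]1(C)c1ccco1`.

The step drawn here, read from left to right, is a 1,3-dipolar cycloaddition of a sulfine (a thiocarbonyl oxide) to an alkene.

Partner A is `CC(C)/[CH:8]=[S+:4]/[O-:5]`, which bears S4, O5 and C8, and partner B is `[CH2:1]=[C:2](C)c1ccco1`, which bears C1 and C2.

What can be read off the drawing? C8 carries an isopropyl group and one hydrogen, and S4 stands between C8 and O5. S4 bears the formal positive charge and O5 the formal negative one. C2 carries a methyl group and a furyl group, while C1 is a bare methylene end. Two bonds form, C8-C2 and O5-C1, and they close a five-membered ring of C8, S4, O5, C1 and C2. The drawn double bond C8-S4 drops to a single bond, and C2-C1 drops to a single bond as well.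

How high would the barrier be? The forecaster reasoned that the furyl group would push electron density into the alkene. It judged that the sulfine unit would be the poorer partner. That mismatch should help the reaction along, but the isopropyl group on C8 should obstruct the approach of the methyl and furyl groups on C2. The forecaster concluded that the barrier above the encounter complex should reflect both influences.

How would the two new bonds compare? The forecaster reasoned that the two substituted carbons would keep their distance, so C8-C2 should stay noticeably longer than O5-C1 at the transition state. The small oxygen should reach the bare methylene end sooner.

Where on the path would the saddle point lie? The forecaster reasoned that the ring closure would be strongly exothermic, so the transition state should lie at a central point and should avoid a late one.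

How does the path look in the calculation? The path runs in one stage.

Next come the distances at the saddle point. The optimised structure has a C8-C2 distance of 2.36 Å at the transition state. The forecast of 2.30 Å for C8-C2 came out 0.06 Å too short, which counts as a hit.

The other new bond shows an O5-C1 distance of 1.96 Å. The forecast of 2.10 Å for O5-C1 came out 0.14 Å too long, which counts as a hit.

For comparison, the path ends with a C8-C2 distance of 1.57 Å at the product end of the path and an O5-C1 distance of 1.42 Å.

What do the electrons in these bonds do? The bond orders are of Wiberg's kind, in the IAO basis and the charges are IAO charges, at B3LYP-D3(BJ)/def2-SVP. The new contacts stand at C8-C2 with a bond order of 0.31 at the transition state and O5-C1 with a bond order of 0.44. The bonds that the partners bring with them stand at C8-S4 with a bond order of 1.33, C2-C1 with a bond order of 1.39 and S4-O5 with a bond order of 1.09.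

How far has the bonding travelled by then? C8-C2 has covered 33% of the way to its product bond order, and O5-C1 has covered 45% of the way to its product bond order. Averaged over the pair, the picture is this: the two forming bonds have made 39% of their change in bond order on average.

Where on the path does that put the saddle point? The blind forecast that the transition state would be central does not hold: this is an early transition state.

Which frontier orbitals face each other? Partner A has the HOMO of partner A at -6.6 eV at B3LYP-D3(BJ)/def2-SVP and the LUMO of partner A at -1.9 eV at B3LYP-D3(BJ)/def2-SVP. Partner B brings the HOMO of partner B at -5.8 eV at B3LYP-D3(BJ)/def2-SVP and the LUMO of partner B at -0.8 eV at B3LYP-D3(BJ)/def2-SVP. The gap from the HOMO of partner B to the LUMO of partner A at B3LYP-D3(BJ)/def2-SVP, 3.9 eV, is smaller than the gap from the HOMO of partner A to the LUMO of partner B at B3LYP-D3(BJ)/def2-SVP, 5.8 eV.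

What does it cost to reach this geometry? What follows is enthalpy at ωB97M-V/def2-TZVP on geometries from B3LYP-D3(BJ)/def2-SVP in the gas phase wherever nothing else is named, with each barrier counted from the complex of the two partners. The bending of the two partners comes first in this account. The electronic distortion energy of partner B at B3LYP-D3(BJ)/def2-SVP in the gas phase, 10.9 kcal/mol, is smaller than that of partner A, 13.9 kcal/mol. Against these two costs stands an electronic interaction energy of -15.2 kcal/mol between the two distorted partners at the transition state at B3LYP-D3(BJ)/def2-SVP in the gas phase.

What does the whole step deliver? Across the step, the calculation gives a reaction energy in enthalpy between the minima at the two ends of the path at ωB97M-V/def2-TZVP//B3LYP-D3(BJ)/def2-SVP in the gas phase that comes to -19.3 kcal/mol.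

That leaves the climb itself. One figure for it is a barrier in electronic energy above the separated molecules at B3LYP-D3(BJ)/def2-SVP in the gas phase that comes to 9.5 kcal/mol. The other figure for the climb is a barrier in enthalpy above the complex of the two partners at ωB97M-V/def2-TZVP//B3LYP-D3(BJ)/def2-SVP in the gas phase that comes to 26.5 kcal/mol. The blind forecast of 18.0 kcal/mol for the barrier in enthalpy above the complex of the two partners at ωB97M-V/def2-TZVP//B3LYP-D3(BJ)/def2-SVP in the gas phase came out 8.5 kcal/mol too low.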